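Right, eyes on the board. Which bonds have to be made and which broken in `CC(=O)[N-:9][N+:2](C)=[CH2:4].CN(C)C(=O)[C:8]#[CH:7]>>CC(=O)[N:9]1[N:2](C)[CH2:4][C:8](C(=O)N(C)C)=[CH:7]1`? You have to make C4-C8 and N9-C7. Nothing on the drawing breaks outright: C4-N2 drops to a single bond, and C8-C7 goes from a triple bond in the reactant to a double bond in the product.

Now read the partners atom by atom. In `[CH2:4]=[N+:2](C)[N-:9]C(C)=O`, C4 is the methylene end, N2 carries a methyl group and a positive formal charge, and N9 carries the acetyl group and a negative formal charge. In `[CH:7]#[C:8]C(=O)N(C)C`, C7 is the terminal carbon, and C8 carries the dimethylamide group. Both formal charges are gone in the product, `CC(=O)N1C=C(C(=O)N(C)C)CN1C`, which holds a ring of five atoms. As drawn, from left to right, this step is a 1,3-dipolar cycloaddition of an azomethine imine to an alkyne.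

What do you want to ask of this step? How high is its barrier, how much energy separates its two sides, and how far do those numbers differ from level to level? The saddle point and the minima on both sides were optimised at B3LYP-D3(BJ)/def2-SVP, and every other level here is a single point on those geometries.

The setting, unless another is named: electronic energy, B3LYP-D3(BJ)/def2-SVP, the gas phase; a barrier is measured from the separated molecules. So how high is the barrier? On the optimised structures you start with a barrier in electronic energy above the separated molecules at B3LYP-D3(BJ)/def2-SVP in the gas phase that comes to 3.0 kcal/mol. Change the functional and keep the basis set, and the saddle point carries a barrier in electronic energy above the separated molecules at ωB97X-D/def2-SVP//B3LYP-D3(BJ)/def2-SVP in the gas phase that comes to 5.6 kcal/mol. Change the basis set as well, and you find a barrier in electronic energy above the separated molecules at ωB97X-D/def2-TZVP//B3LYP-D3(BJ)/def2-SVP in the gas phase that comes to 8.9 kcal/mol.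

And the two ends of the step? The calculation starts here from a -68.5 kcal/mol reaction energy in electronic energy between the separate, relaxed molecules of the two sides at B3LYP-D3(BJ)/def2-SVP in the gas phase. The second level gives a -75.1 kcal/mol reaction energy in electronic energy between the separate, relaxed molecules of the two sides at ωB97X-D/def2-SVP//B3LYP-D3(BJ)/def2-SVP in the gas phase. The third gives a -66.9 kcal/mol reaction energy in electronic energy between the separate, relaxed molecules of the two sides at ωB97X-D/def2-TZVP//B3LYP-D3(BJ)/def2-SVP in the gas phase.

Now back to the barrier: what separates each level from the one that found the geometry? Take the second level: going from B3LYP-D3(BJ)/def2-SVP to ωB97X-D/def2-SVP//B3LYP-D3(BJ)/def2-SVP, in electronic energy in the gas phase, raises the barrier, counted from the separated molecules, by 2.6 kcal/mol. For the third, going from B3LYP-D3(BJ)/def2-SVP to ωB97X-D/def2-TZVP//B3LYP-D3(BJ)/def2-SVP, in electronic energy in the gas phase, raises the barrier, counted from the separated molecules, by 5.9 kcal/mol.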